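Start with what hangs on the reacting atoms in `C[C:10](=[O:5])[C:2](C1OCCO1)=[C:3]=[O:8].CO[C:4]#[CH:1]>>CO[c:4]1[o:5][c:10](C)[c:2](C2OCCO2)[c:3](=[O:8])[cH:1]1`. On the ketene, C2 carries a dioxolane ring and an acetyl group, and the carbonyl of that acetyl group is C10 with its oxygen O5. C3 is the central ketene carbon, with O8 on it. On the alkyne, C4 carries the methoxy group and C1 carries one hydrogen. The new bonds are O5-C4 and C3-C1, so the acetyl oxygen ends up on the methoxy carbon and the central ketene carbon ends up on the alkyne carbon with the hydrogen. The step drawn here, read from left to right, is a [4+2] cycloaddition of an alpha-oxoketene with an alkyne to a 4H-pyran-4-one.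

The forecaster reasoned that the methoxy group would push electron density onto C1. It expected C1 to attack the electrophilic central carbon C3. The forecaster thought O5 should then close onto C4 with little cost. The forecaster judged the ketene to be a highly reactive cumulene. It reasoned that an activated ketene paired with an electron-rich alkyne should give a low barrier. The forecaster argued that two pi bonds would be spent on two new sigma bonds and that the conjugated product ring should make the reaction energy very negative.

How high is the climb? For that question, energies are given in electronic energy at ωB97M-V/def2-TZVP//B3LYP-D3(BJ)/def2-SVP in the gas phase, unless something else is named, and a barrier is counted from the separated molecules. The calculation gives a barrier in electronic energy above the separated molecules at ωB97M-V/def2-TZVP//B3LYP-D3(BJ)/def2-SVP in the gas phase that comes to 12.1 kcal/mol. On the height of that climb, the blind forecast of 10.0 kcal/mol for the barrier in electronic energy above the separated molecules at ωB97M-V/def2-TZVP//B3LYP-D3(BJ)/def2-SVP in the gas phase came out 2.1 kcal/mol too low.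

Counted another way, the same saddle point has a barrier in electronic energy above the complex of the two partners at ωB97M-V/def2-TZVP//B3LYP-D3(BJ)/def2-SVP in the gas phase that comes to 18.7 kcal/mol. How far apart do the two zeros lie? Counted from the complex of the two partners the barrier in electronic energy at B3LYP-D3(BJ)/def2-SVP in the gas phase is 8.9 kcal/mol higher than counted from the separated molecules. One caution: in a basis of this size each partner borrows the other's basis functions once the two are close, which lowers the complex and the transition state by a few kcal/mol against the separated molecules (basis-set superposition).

Next comes the method, with the geometries left as they are. On the geometries optimised at B3LYP-D3(BJ)/def2-SVP, the saddle point's and those of the minima on both sides, the barrier in electronic energy above the separated molecules in the gas phase comes to 5.0 kcal/mol at B3LYP-D3(BJ)/def2-SVP, 8.5 kcal/mol at B3LYP-D3(BJ)/def2-TZVP, 7.7 kcal/mol at PBE0-D3(BJ)/def2-TZVP and 12.1 kcal/mol at ωB97M-V/def2-TZVP. Read as shifts, in electronic energy in the gas phase, the change from B3LYP-D3(BJ)/def2-SVP to B3LYP-D3(BJ)/def2-TZVP//B3LYP-D3(BJ)/def2-SVP raises the barrier, counted from the separated molecules, by 3.5 kcal/mol. Likewise, in electronic energy in the gas phase, the change from B3LYP-D3(BJ)/def2-SVP to PBE0-D3(BJ)/def2-TZVP//B3LYP-D3(BJ)/def2-SVP raises the barrier, counted from the separated molecules, by 2.7 kcal/mol.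

Last comes where the step leads. The step has a reaction energy in electronic energy between the minima at the two ends of the path at ωB97M-V/def2-TZVP//B3LYP-D3(BJ)/def2-SVP in the gas phase that comes to -61.3 kcal/mol. The same ends show a reaction energy in electronic energy between the minima at the two ends of the path at B3LYP-D3(BJ)/def2-SVP in the gas phase that comes to -64.7 kcal/mol. The two sides show a reaction energy in electronic energy between the separate, relaxed molecules of the two sides at ωB97M-V/def2-TZVP//B3LYP-D3(BJ)/def2-SVP in the gas phase that comes to -71.7 kcal/mol. The blind forecast of -58.0 kcal/mol for the reaction energy in electronic energy between the separate, relaxed molecules of the two sides at ωB97M-V/def2-TZVP//B3LYP-D3(BJ)/def2-SVP in the gas phase came out 13.7 kcal/mol too high.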